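Two groups sit next to the reacting atoms in `FC(F)(F)c1ccc([N:2]=[N+:8]=[N-:7])cc1.OC[C:9]#[CH:5]>>OC[c:9]1[n:2](-c2ccc(C(F)(F)F)cc2)[n:8][n:7][cH:5]1`: a benzene ring on the azide end and a hydroxymethyl group on the alkyne. The step drawn here, read from left to right, is a 1,3-dipolar cycloaddition of an azide to an alkyne.

The azide partner is `[N-:7]=[N+:8]=[N:2]c1ccc(C(F)(F)F)cc1`, and its reacting part is a chain of three nitrogens. N2 is the nitrogen bonded to the benzene ring, N8 is the middle one with a formal plus charge, and N7 is the free end with a formal minus charge. The ring also carries a trifluoromethyl group para to N2, and that group stays out of the bond changes.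

The alkyne partner is propargyl alcohol, `[CH:5]#[C:9]CO`. Its two alkyne carbons are different: C9 bears the hydroxymethyl group, while C5 bears a hydrogen. The hydroxyl group is one carbon away from C9, and none of its bonds change.

Two bonds form between the partners, and each end of the azide chain finds one alkyne carbon. N2-C9 forms between the aryl-bearing nitrogen and the substituted alkyne carbon. N7-C5 forms between the free end of the azide and the alkyne carbon that bears the hydrogen. The drawn triple bond C9-C5 and the drawn double bond N8-N7 both end up as ring bonds.

The product `OC[c:9]1[cH:5][n:7][n:8][n:2]1-c1ccc(C(F)(F)F)cc1` has a new five-membered triazole ring of three nitrogens and two carbons, with no formal charges left. In it, the aryl group and the hydroxymethyl group stand on neighbouring ring atoms, N2 and C9, and C5 bears the one ring hydrogen.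

The geometries come from B3LYP-D3(BJ)/def2-SVP; the barriers, electronic energies in the gas phase, count from the separated molecules. This step's barrier reads 16.2 kcal/mol at B3LYP/def2-SVP and 9.8 kcal/mol at B3LYP-D3(BJ)/def2-SVP, a move by -6.4 kcal/mol. For that change the class's median is -6.6 kcal/mol over 131 steps computed alike; eight of ten lie between -8.0 kcal/mol and -5.2 kcal/mol; this step lies inside that span. A next step of this class computed alike: its barrier at B3LYP/def2-SVP plus the class's median, give or take 1.4 kcal/mol, is what to expect at B3LYP-D3(BJ)/def2-SVP: it held in eight of ten or more of these steps. For this step the sum is 9.6 kcal/mol and the barrier at B3LYP-D3(BJ)/def2-SVP 9.8 kcal/mol: 0.2 kcal/mol apart, within the allowance; without the median added the miss is 6.4 kcal/mol; this step is itself among the 131 steps counted.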